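`C[C:8](=O)[O:1]/[CH:3]=[N:2]/c1ccc(C(F)(F)F)cc1>>C[C:8](=O)[N:2](c1ccc(C(F)(F)F)cc1)[CH:3]=[O:1]`

`CC(C)/[N:2]=[CH:3]/[O:1][C:8](C)=O>>CC(C)[N:2]([C:8](C)=O)[CH:3]=[O:1]`

Read from left to right, both reactions drawn here are of one class: each is a Mumm rearrangement.

The single change between the two structures is the group on N2. The 4-(trifluoromethyl)phenyl member has a benzene ring there, bonded to N2 through a ring carbon, with a trifluoromethyl group on the ring carbon opposite. The isopropyl member has an isopropyl group there, bonded to N2 through its central carbon. The rest of the two starting molecules is identical. Each has an acetyl group, with C8 as its carbonyl carbon, sitting on O1. O1 is bonded to C3, which carries one hydrogen, and C3 is double-bonded to N2. The chain therefore runs from C8 through O1 and C3 to N2, with the acetyl group on its oxygen end. In the reaction, that acetyl group crosses to the nitrogen end: N2-C8 forms and O1-C8 breaks. C3-N2 drops to a single bond and C3-O1 rises to a double bond, leaving C3 as the carbon of a formyl group. The varied group is attached directly to N2, an atom that gains a bond, and it stays on that atom. In each product, N2 carries three groups: the acetyl group, the formyl group and the group it started with.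

Each structure is the one optimised at B3LYP-D3(BJ)/def2-SVP, whatever the level of its energy; both members' barriers are counted from the reactant at its lowest located minimum; every barrier below is an electronic energy in the gas phase; which barrier is the lower is said only for gaps over 1.0 kcal/mol.

At B3LYP/def2-SVP the calculation gives 24.5 kcal/mol for the 4-(trifluoromethyl)phenyl member and 25.6 kcal/mol for the isopropyl member, a gap of 1.1 kcal/mol with the 4-(trifluoromethyl)phenyl member as the lower.

The 4-(trifluoromethyl)phenyl member comes to a barrier of 22.5 kcal/mol at B3LYP-D3(BJ)/def2-SVP, the isopropyl member to one of 23.5 kcal/mol; the gap, 1.0 kcal/mol, is too close to call.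

The change from B3LYP/def2-SVP to B3LYP-D3(BJ)/def2-SVP moves the 4-(trifluoromethyl)phenyl member's barrier by -2.0 kcal/mol and the isopropyl member's by -2.1 kcal/mol; with its sign, as the isopropyl member's barrier less the 4-(trifluoromethyl)phenyl member's, the gap reads +1.1 kcal/mol and then +1.0 kcal/mol: a move of 0.1 kcal/mol.

Taking the counted pairs of the class together, 136 pairs of 109 reactions, the same change of level moves a barrier by 1.3 kcal/mol in the median and a pair's gap by 0.6 kcal/mol, sizes without sign; eight of ten gaps move by 1.4 kcal/mol or less; counted over the 92 pairs whose gap is called at B3LYP/def2-SVP: the same order at B3LYP-D3(BJ)/def2-SVP in 67, the other order in none, too close to call in 25; this pair is among those counted.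

If a further pair of this class is in question, the gap at B3LYP-D3(BJ)/def2-SVP is usually found within 1.4 kcal/mol of the gap at B3LYP/def2-SVP; a single barrier is another matter: its median move, 1.3 kcal/mol, is at least twice the gap's, 0.6 kcal/mol; these numbers leave aside how near either level comes to the truth.

Worked on this pair: a move of 0.1 kcal/mol, within the 1.4 kcal/mol that eight of ten keep; the pair's order, called at B3LYP/def2-SVP, comes too close to call at B3LYP-D3(BJ)/def2-SVP.

How often such an estimate holds was counted on some computed cases of the class; for further cases it may hold less often.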